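Two bonds have to break in `c1ccc(-[c:9]2[n:5][n:7][n:8](-c3ccncc3)[n:6]2)cc1>>c1ccc([C:9]#[N+:6][N-:8]c2ccncc2)cc1.[N:5]#[N:7]`: C9-N5 and N8-N7. Read the left side of that drawing. You have a ring of five atoms, C9, N5, N7, N8 and N6, with a phenyl ring on C9 and a pyridine ring on N8. What stands on the right? There is a chain of C9, N6 and N8, with a triple bond drawn at C9-N6, a plus charge on N6 and a minus charge on N8. N5 and N7 leave as dinitrogen, `[N:5]#[N:7]`, and N7-N5 is the triple bond of that small molecule. As drawn, from left to right, this step is a loss of dinitrogen from a 2,5-disubstituted tetrazole to a nitrile imine.

You cannot read a barrier off a drawing, so what do you need? You need a saddle point between the two sides, and the minima on both sides. In this calculation all of these were optimised at B3LYP-D3(BJ)/def2-SVP, the geometry's own level. Every other level you meet today is a single point on those geometries. That leaves two questions open. How high is the barrier at each level? And how far does each one stand from the geometry's own level?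

The level is B3LYP-D3(BJ)/def2-SVP in the gas phase and the energies are given in electronic energy, unless something else is named; a barrier is counted from the reactant at its lowest located minimum. For the saddle point, the calculation gives a barrier in electronic energy above the reactant at its lowest located minimum at B3LYP-D3(BJ)/def2-SVP in the gas phase that comes to 36.9 kcal/mol. Over the whole step you get an 18.9 kcal/mol reaction energy in electronic energy between the separate, relaxed molecules of the two sides at B3LYP-D3(BJ)/def2-SVP in the gas phase.

Begin with the basis set, and keep the rest of the name. What do you find at B3LYP-D3(BJ)/def2-TZVP? The saddle point comes out with a barrier in electronic energy above the reactant at its lowest located minimum at B3LYP-D3(BJ)/def2-TZVP//B3LYP-D3(BJ)/def2-SVP in the gas phase that comes to 33.3 kcal/mol. For the step as a whole you have an 11.6 kcal/mol reaction energy in electronic energy between the separate, relaxed molecules of the two sides at B3LYP-D3(BJ)/def2-TZVP//B3LYP-D3(BJ)/def2-SVP in the gas phase. Set against B3LYP-D3(BJ)/def2-SVP, B3LYP-D3(BJ)/def2-TZVP//B3LYP-D3(BJ)/def2-SVP lowers the barrier, counted from the reactant at its lowest located minimum, by 3.6 kcal/mol, both in electronic energy in the gas phase.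

What about the other basis set on our list? Here you find a barrier in electronic energy above the reactant at its lowest located minimum at B3LYP-D3(BJ)/6-31G(d)//B3LYP-D3(BJ)/def2-SVP in the gas phase that comes to 36.4 kcal/mol. Over the two sides it gives a 20.4 kcal/mol reaction energy in electronic energy between the separate, relaxed molecules of the two sides at B3LYP-D3(BJ)/6-31G(d)//B3LYP-D3(BJ)/def2-SVP in the gas phase. Set against B3LYP-D3(BJ)/def2-SVP, B3LYP-D3(BJ)/6-31G(d)//B3LYP-D3(BJ)/def2-SVP moves the barrier, counted from the reactant at its lowest located minimum, by 0.5 kcal/mol, which counts as about the same, both in electronic energy in the gas phase.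

Now keep that basis set and take the dispersion term out of the name. The calculation now has a barrier in electronic energy above the reactant at its lowest located minimum at B3LYP/6-31G(d)//B3LYP-D3(BJ)/def2-SVP in the gas phase that comes to 36.3 kcal/mol. Beside it stands a 16.1 kcal/mol reaction energy in electronic energy between the separate, relaxed molecules of the two sides at B3LYP/6-31G(d)//B3LYP-D3(BJ)/def2-SVP in the gas phase. Set against B3LYP-D3(BJ)/def2-SVP, B3LYP/6-31G(d)//B3LYP-D3(BJ)/def2-SVP moves the barrier, counted from the reactant at its lowest located minimum, by 0.6 kcal/mol, which counts as about the same, both in electronic energy in the gas phase.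

Two levels remain, and their names are new ones. Take M06-2X/6-31G(d) next. You read off a barrier in electronic energy above the reactant at its lowest located minimum at M06-2X/6-31G(d)//B3LYP-D3(BJ)/def2-SVP in the gas phase that comes to 46.0 kcal/mol. The step as a whole comes to a 22.2 kcal/mol reaction energy in electronic energy between the separate, relaxed molecules of the two sides at M06-2X/6-31G(d)//B3LYP-D3(BJ)/def2-SVP in the gas phase. Set against B3LYP-D3(BJ)/def2-SVP, M06-2X/6-31G(d)//B3LYP-D3(BJ)/def2-SVP raises the barrier, counted from the reactant at its lowest located minimum, by 9.1 kcal/mol, both in electronic energy in the gas phase.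

And the final name on the list? Here the saddle point has a barrier in electronic energy above the reactant at its lowest located minimum at ωB97X-D/def2-SVP//B3LYP-D3(BJ)/def2-SVP in the gas phase that comes to 48.1 kcal/mol. Across the step you get a 25.8 kcal/mol reaction energy in electronic energy between the separate, relaxed molecules of the two sides at ωB97X-D/def2-SVP//B3LYP-D3(BJ)/def2-SVP in the gas phase. Set against B3LYP-D3(BJ)/def2-SVP, ωB97X-D/def2-SVP//B3LYP-D3(BJ)/def2-SVP raises the barrier, counted from the reactant at its lowest located minimum, by 11.3 kcal/mol, both in electronic energy in the gas phase.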